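`C/[N:3]=[C:9](\C)[O:1][C:2](=O)C1CC1>>C[N:3]([C:9](C)=[O:1])[C:2](=O)C1CC1`

`COc1ccc([C:2](=O)[O:1]/[C:9](C)=[N:3]/C)cc1>>COc1ccc([C:2](=O)[N:3](C)[C:9](C)=[O:1])cc1`

Each of the two reactions drawn here, read from left to right, is a Mumm rearrangement.

The single change between the two structures is the group on C2: the cyclopropyl member carries a cyclopropyl group there, the 4-methoxyphenyl member a 4-methoxyphenyl group. The cyclopropyl group is a ring of three carbon atoms. The 4-methoxyphenyl group is a benzene ring of six carbon atoms, with a methoxy group para to its point of attachment. In each reactant, C2 is a carbonyl carbon bonded through O1 to C9. C9 bears a methyl group and is double-bonded to N3, and N3 bears a methyl group of its own. In both reactions N3-C2 forms and O1-C2 breaks, so the acyl group passes from O1 to N3. In the same step C9-N3 drops to a single bond and C9-O1 rises to a double bond. The changed group stands directly on C2, the atom at which one bond forms and another breaks. Each product is an imide: N3 carries its methyl group, the acetyl group built on C9 with O1 as its carbonyl oxygen, and the acyl group built on C2.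

For either member a barrier is the height above the reactant at its lowest located minimum; which barrier is the lower is said only for gaps over 1.0 kcal/mol; each structure is optimised at B3LYP-D3(BJ)/def2-SVP, and the harmonic frequencies are computed on it at the same level; the level and the medium stay the same throughout: B3LYP-D3(BJ)/def2-SVP, in the gas phase; 298.15 K and 1 atm, ideal gas, are the conditions of the free energies.

The cyclopropyl member's barrier stands at 19.5 kcal/mol and the 4-methoxyphenyl member's at 21.9 kcal/mol in electronic energy; the cyclopropyl member's is the lower by 2.4 kcal/mol.

In free energy, the cyclopropyl member has a barrier of 18.9 kcal/mol and the 4-methoxyphenyl member one of 20.6 kcal/mol; the gap is 1.7 kcal/mol, and the lower barrier is the cyclopropyl member's.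

With the change of the kind of energy the cyclopropyl member's barrier moves by -0.6 kcal/mol and the 4-methoxyphenyl member's by -1.3 kcal/mol; the 4-methoxyphenyl member's barrier less the cyclopropyl member's makes a gap of +2.4 kcal/mol before the change and of +1.7 kcal/mol after, a move of 0.7 kcal/mol.

Among 141 counted pairs that 117 reactions of the class form, the median size of a barrier's move is 0.3 kcal/mol, that of a gap's move 0.3 kcal/mol; 0.6 kcal/mol or less is the move of eight gaps in ten; 74 of the pairs have a gap that is called in electronic energy: in free energy the order is kept in 69 of these, turned round in none and too close to call in 5; this pair is one of those counted.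

If a further pair of this class is in question, take the gap in electronic energy as the estimate of the gap in free energy, usually to within 0.6 kcal/mol; the barriers themselves move no further in this class: 0.3 kcal/mol in the median against 0.3 kcal/mol; none of these numbers says how accurate the harmonic treatment is.

The gap of this pair moves by 0.7 kcal/mol, which lies beyond the 0.6 kcal/mol that covers eight cases of ten; and the order stands: the lower barrier is the cyclopropyl member's in electronic energy and in free energy.

How often such an estimate holds was counted on some computed cases of the class; for further cases it may hold less often.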